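Which bonds have to be made and broken, and between which labelled atoms, in `N#CC[C@H:6]1[CH2:4][CH2:3][C:8]1=O>>N#CC[CH:6]=[C:8]=O.[CH2:4]=[CH2:3]`?

The step drawn here, read from left to right, is a [2+2] cycloreversion of a cyclobutanone to a ketene and an alkene.

Take the changes straight from the two sides of the arrow. C6-C4 breaks. C3-C8 breaks. These two bonds share no atom. No bond forms between atoms that are apart on the left, and the remaining changes lie on bonds already there: C6-C8 rises to a double bond, and C4-C3 rises to a double bond.

Now look at the reactant, `N#CC[C@H:6]1[CH2:4][CH2:3][C:8]1=O`. It holds a ring of four carbon atoms, and every bond of that ring is a single bond. Round the ring stand C6, C4, C3 and C8, and then C6 again. C8 is the carbonyl carbon: it carries the oxygen through a double bond and has no hydrogen, and its ring neighbours are C6 and C3. C4 and C3 are plain methylene groups, each with two hydrogens and no other substituent. C6 is the one substituted ring atom. It bears one hydrogen and a cyanomethyl group, which is a methylene carbon joined to the cyano group, and none of the bonds of that group stands among the changes. C6 is also the one stereocentre of the molecule, drawn with a defined configuration.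

The right side holds two molecules and no ring. The ketene `N#CC[CH:6]=[C:8]=O` has the new double bond C6-C8 beside the carbon-oxygen double bond, C8 now bears two double bonds and nothing else, and C6 keeps its hydrogen and the cyanomethyl group, with its stereocentre gone. Ethene, `[CH2:4]=[CH2:3]`, is the pair C4 and C3, joined by its new double bond, with two hydrogens on each carbon.

B3LYP-D3(BJ)/def2-SVP for energies, geometries and harmonic frequencies alike, an ideal gas at 298.15 K and 1 atm; in this class one molecule passes through the saddle point, and barriers count from the reactant at its lowest located minimum.

From electronic to Gibbs free energy a barrier adds three changes: zero-point energy, thermal enthalpy, and entropy times minus the temperature.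

The barrier goes from 51.7 kcal/mol in electronic energy to 48.9 kcal/mol in free energy: by -2.8 kcal/mol.

One molecule keeps its translation and nearly all its rotation: the entropy term alone comes to -0.7 kcal/mol.

44 reactions counted for the class: a median correction of -1.9 kcal/mol, four in five between -2.7 kcal/mol and -1.4 kcal/mol; here it lies under that range.

What to try on a further reaction of the class: take off 1.9 kcal/mol, allow a margin of 0.8 kcal/mol; at least four cases in five stayed inside that.

What the median correction gives here, 49.8 kcal/mol, misses the computed 48.9 kcal/mol by 0.9 kcal/mol: outside the margin.

How often such an estimate holds was counted on some computed cases of the class; for further cases it may hold less often.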